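What sits on the atoms that are to react? Trust no name yet and read the drawing: `CCC[c:12]1[cH:13][cH:11][cH:5][c:9]([O:10][CH2:1][CH:7]=[CH2:4])[cH:3]1>>CCC[C:12]1=[CH:3][C:9](=[O:10])[C@@H:5]([CH2:4][CH:7]=[CH2:1])[CH:11]=[CH:13]1`. C9 is a ring carbon and carries O10, and O10 carries the allyl chain, with C1 as its oxygen-bound methylene, C7 in the middle and C4 as the methylene end of the double bond. C5 stands next to C9 on the ring and carries only hydrogen. On the other side of C9 lies C3, also with hydrogen, and then C12, which holds the propyl group and stands opposite C5 in the ring.

Compare the two sides. C5-C4 forms and O10-C1 breaks. C9-O10 rises to a double bond, as does C1-C7, and C7-C4 drops to a single bond. In the ring of the right-hand structure, C11-C13 and C12-C3 are drawn as double bonds, and C5 has become a stereocentre.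

As drawn, from left to right, this step is a Claisen-type [3,3]-sigmatropic rearrangement of an allyl vinyl or allyl aryl ether, sulfide or amine.

The forecaster reasoned that this shift would pass one transition state in one stage. It reasoned that the carbon-oxygen bond was weak and polarised toward oxygen, so O10-C1 should change first. The forecaster thought that the ring's lost stabilisation would leave the step endergonic or near thermoneutral, and that this should place the transition state centrally. The forecaster judged the barrier from the alkyl donor on the ring and the lack of a catalyst.

Each of those claims needs testing. Energies need a stated footing: the level is B3LYP-D3(BJ)/def2-SVP in the gas phase, the energies are given in electronic energy and a barrier is counted from the minimum at the reactant end of the path, unless something else is named. Bond orders need theirs: bond orders are Wiberg bond orders in the IAO basis.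

So what do C5-C4 and O10-C1 measure in the middle of the change? The point at 50% of the stretch of the path in which the bonds change has an electronic energy at B3LYP-D3(BJ)/def2-SVP in the gas phase of 34.0 kcal/mol above the minimum at the reactant end of the path, with 2.24 Å for C5-C4 (bond order 0.33), 2.08 Å for O10-C1 (0.34).

And where exactly does the transition state lie? The transition state comes at 54% of the stretch of the path in which the bonds change. The blind forecast that the transition state would be central holds: the two forming and breaking bonds have made 54% of their change in bond order at the transition state, on average: by that measure (under 40% early, over 60% late) it is central; where it lies on the way, in per cent of the stretch, is another measure. At the transition state O10, C1, C7, C4, C5 and C9 form a chair.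

How high is the climb to it? The calculation gives a 39.9 kcal/mol barrier in electronic energy above the minimum at the reactant end of the path at ωB97M-V/def2-TZVP//B3LYP-D3(BJ)/def2-SVP in the gas phase. Beside it stands a 34.1 kcal/mol barrier in electronic energy above the minimum at the reactant end of the path at B3LYP-D3(BJ)/def2-SVP in the gas phase. The blind forecast of 32.0 kcal/mol for the barrier in electronic energy above the minimum at the reactant end of the path at B3LYP-D3(BJ)/def2-SVP in the gas phase turned out 2.1 kcal/mol too low.

Do the bonds move in one sweep, or in separate stages? The blind forecast that the path would run in one stage holds: along the path the bonds change in one stage.

Which of O10-C1 and C5-C4 moves first? The forecast that O10-C1 would change before C5-C4 along the path holds: along the path O10-C1 changes before C5-C4. O10-C1 is half changed at 40% of the stretch of the path in which the bonds change, and C5-C4 is half changed at 62% of that stretch.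

What remains of O10-C1, and what has C5-C4 become, towards the close of the stretch? The point at 95% of the stretch of the path in which the bonds change has an electronic energy at B3LYP-D3(BJ)/def2-SVP in the gas phase of 19.9 kcal/mol above the minimum at the reactant end of the path, with 1.67 Å for C5-C4 (bond order 0.86), 2.47 Å for O10-C1 (0.05).

The point at 95% of that stretch is not the path's end: its energy stands 8.4 kcal/mol above the minimum at the product end of the path. The step comes out with an 11.5 kcal/mol reaction energy in electronic energy between the minima at the two ends of the path at B3LYP-D3(BJ)/def2-SVP in the gas phase.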